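Two bonds change in `c1c[n:3]c2c(c(=O)c(c(-c3ccc(cc3)C(F)(F)F)[nH]2)C)c1.[CH3:5][Br:7]>>[nH]1c2c(c(c(c1-c1ccc(C(F)(F)F)cc1)C)=O)ccc[n+:3]2[CH3:5].[Br-:7]`: N3-C5 forms and C5-Br7 breaks. The drawing shows a substitution of halide by the ring nitrogen of a pyridine-type heteroarene. In the reactants N3 is a ring nitrogen with no hydrogen on it, and the bromomethane holds C5 and Br7 in one neutral molecule. In the products N3 carries the methyl group C5 and a formal positive charge, and Br7 stands alone with a formal negative charge. Nothing else in the drawing is marked as changing.

How high is the saddle point between these two sides? And if a colleague quotes one barrier for this step, which kind of energy is it, and measured from what zero? For everything below, counting starts at the separated molecules, with gas-phase electronic energy, where nothing else is named. A neural network potential named OrbMol v2 provided both geometries and energies.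

Take the bare number first. This step has a barrier that comes to 31.0 kcal/mol above the isolated molecules, in electronic energy. Now swap the kind of energy. Free energy (Grimme's treatment of low modes, 1 atm and 298 K) in place of electronic energy raises the barrier counted from the separate molecules by 12.6 kcal/mol. The same saddle point then stands at a barrier that comes to 43.6 kcal/mol above the isolated molecules, in free energy. That figure depends on how the soft vibrations are handled. The treatment after Grimme gives each vibration an entropy between that of a harmonic oscillator and that of a free rotor, closer to the rotor the softer the vibration, while zero-point energy and enthalpy stay harmonic. The barrier is that of one starting conformer.

There remains the question of the zero. The two partners can also lie together as one minimum before anything reacts, and that minimum is a zero of its own. Measured that way, the step has a barrier that comes to 37.6 kcal/mol above the two partners' complex, in electronic energy. Counting from the complex of the two partners instead of the separated molecules adds 6.6 kcal/mol to the electronic barrier. The free-energy counterpart of that figure is a barrier that comes to 39.1 kcal/mol above the complex of the two partners, in free energy. The potential approximates ωB97M-V/def2-TZVPD.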